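Student: Which bonds have to be made and broken in `Fc1ccccc1[C:5]#[N+:8][S-:7].C[C:6]#[C:3]CO>>C[c:6]1[c:5](-c2ccccc2F)[n:8][s:7][c:3]1CO`?

Tutor: C5-C6 and S7-C3 have to be made: these two bonds are new on the product side. No pair of atoms bonded on the left is parted on the right. The step drawn here, read from left to right, is a 1,3-dipolar cycloaddition of a nitrile sulfide to an alkyne. The nitrile sulfide `Fc1ccccc1[C:5]#[N+:8][S-:7]` is a chain of three atoms, C5, N8 and S7, with a triple bond between C5 and N8. Nitrogen N8 carries a formal positive charge, and sulfur S7, at one end of the chain, carries a formal negative charge. C5, at the other end, bears a phenyl ring with a fluorine atom on the ring carbon next to the point of attachment. The alkyne `C[C:6]#[C:3]CO` has its triple bond between C6 and C3; C6 bears a methyl group, and C3 bears a hydroxymethyl group. The product `C[c:6]1[c:5](-c2ccccc2F)[n:8][s:7][c:3]1CO` is an isothiazole, a five-membered ring with no formal charges. Its ring atoms run C5, N8, S7, C3, C6, and C6 is bonded back to C5. In a drawing with localised bonds, C5-N8 and C6-C3 are double bonds of that ring. The pairing drawn pits C5 against C6 and S7 against C3; the opposite pairing, C5 with C3 and S7 with C6, is a different product and is absent from this step. In the product, the fluorophenyl group and the methyl group stand on neighbouring ring carbons, and the hydroxymethyl group stands on the ring carbon bonded to sulfur.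

A reaction energy is the difference between the separate, relaxed molecules of the two sides; the energies are electronic, in the gas phase; the two levels differ in how the energy is computed, not in the structures: the geometries are those of B3LYP-D3(BJ)/def2-SVP. This step's reaction energy reads -77.9 kcal/mol at B3LYP-D3(BJ)/def2-SVP and -84.9 kcal/mol at ωB97M-V/def2-TZVP, a shift of -7.0 kcal/mol. For this class (396 counted steps), the same change of level shifts the reaction energy by -6.5 kcal/mol in the median, by -8.3 kcal/mol to -4.7 kcal/mol in eight of ten; this step, one of those counted, lies inside that span. For a further step in this class, the class's rule gives that step's reaction energy at ωB97M-V/def2-TZVP as the one at B3LYP-D3(BJ)/def2-SVP less 6.5 kcal/mol, usually to within 1.8 kcal/mol, as far as that span reaches from the median; what the margin covers is the shift's spread among the counted steps, not the error of either level. Worked on this step, -77.9 kcal/mol less 6.5 kcal/mol makes -84.4 kcal/mol, where ωB97M-V/def2-TZVP gives -84.9 kcal/mol; the two values lie 0.5 kcal/mol apart, inside the margin.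

How often such an estimate holds was counted on some computed cases of the class; for further cases it may hold less often.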